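Could you walk me through this step, `c1cc(/[CH:2]=[CH:5]/C(N2CCOCC2)=O)nc2ccccc21.C1[CH:3]=[CH:8][CH:6]=[CH:4]1.c1cc(ccc1)Nc1c(Nc2ccccc2)c(c1=O)=O>>C1CN(CCO1)C([C@H:5]1[C@H:2](c2ccc3ccccc3n2)[C@H:3]2[CH:8]=[CH:6][C@@H:4]1C2)=O.O=c1c(=O)c(c1Nc1ccccc1)Nc1ccccc1`, and tell me what it costs?

Two bonds have to form, C2-C3 and C5-C4, and as drawn none breaks. Alongside them, C5-C2, C3-C8 and C6-C4 each drop to a single bond, and C8-C6 turns into a double bond.

The reaction is a Diels-Alder reaction of an unsaturated carbonyl compound with a squaramide beside it.

Let us read the atoms one at a time. C5 and C2 are the two carbons of the alkene in the substrate. C5 carries the amide carbonyl, whose nitrogen belongs to a morpholine ring. C2 carries a quinoline ring, joined through the carbon beside the ring nitrogen. C3, C8, C6 and C4 are the four alkene carbons of the cyclopentadiene, and a methylene group links C3 and C4. In the product that methylene group bridges C3 and C4, and C6 and C8 share a double bond. The diphenylsquaramide is drawn the same on both sides of the arrow, and none of the labelled atoms belongs to it.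

The new bonds therefore join different kinds of carbon: C2, bearing the quinoline ring, meets C3, and C5, bearing the carbonyl, meets C4. Does that difference between C2 and C5 show at the transition state? How far has each new bond come there?

The bond orders are Wiberg values, computed with GFN2-xTB. The origin of both geometries and energies is a neural network potential, OrbMol v2. The potential was built to copy ωB97M-V/def2-TZVPD. A small network taught on related steps at the potential's target DFT level corrected both geometries and energies.

Which of the two new bonds is the shorter at the saddle point? C2-C3 in the transition structure, 2.11 Å, is shorter than C5-C4, 2.32 Å. For scale, the product has C2-C3 measuring 1.57 Å at the end of the path and C5-C4 measuring 1.57 Å at the end of the path.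

What about the bond orders? The new bonds carry C2-C3 with a bond order of 0.36 at the saddle and C5-C4 with a bond order of 0.26. The alkene shows C5-C2 with a bond order of 1.42. Among the diene carbons we find C3-C8 with a bond order of 1.43, C8-C6 with a bond order of 1.40 and C6-C4 with a bond order of 1.49.

Now for the cost: gas-phase electronic energy is meant, measured from the path's first minimum; in that minimum the molecules form one complex.

How high is the climb? This step carries a 17.3 kcal/mol barrier. And where does the step finish? The computation shows an energy change of -21.1 kcal/mol between the minima at either end, the products staying together as one complex. The barrier starts from a single arrangement and conformer of the partners, and a lower one is not ruled out. A hydrogen bond that is not drawn joins a hydrogen on nitrogen of the diphenylsquaramide to a carbonyl oxygen (two bonds from C5) at all three points. A hydrogen bond that is not drawn joins another hydrogen on nitrogen of the diphenylsquaramide to a carbonyl oxygen (two bonds from C5) at all three points. The carbonyl group on the alkene lies under the diene (endo), and the other approach is not told here.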